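`CC(C)/[CH:5]=[S+:1]/[O-:4].C[Si](C)(C)[C:3]#[CH:6]`

A hydrogen and an isopropyl group sit on C5 of the sulfine, and a trimethylsilyl group sits on C3 of the alkyne, whose other end, C6, carries a hydrogen: `CC(C)/[CH:5]=[S+:1]/[O-:4].C[Si](C)(C)[C:3]#[CH:6]>>CC(C)[C@@H:5]1[S:1][O:4][C:3]([Si](C)(C)C)=[CH:6]1`.

As drawn, from left to right, this step is a 1,3-dipolar cycloaddition of a sulfine (a thiocarbonyl oxide) to an alkyne. This sulfine has two forms, and this step starts from the one with the larger group on carbon across from the oxygen; its barrier and reaction energy count from that form alone.

The sulfine is a chain of three atoms, with C5 double-bonded to S1 and O4 singly bonded to S1; as drawn, S1 bears a formal positive charge and O4 a formal negative one. The alkyne brings the triple bond C6-C3. Two bonds form: C5-C6 joins the sulfine carbon to the hydrogen-bearing carbon of the alkyne, and O4-C3 joins the oxygen to the silicon-bearing carbon. C5-S1 drops to a single bond, and C6-C3 drops to a double bond. The product carries no formal charges. Its five-membered ring runs through C5, S1, O4, C3 and C6. C5 has become a stereocentre, with S1, C6, the isopropyl carbon and a hydrogen as its four neighbours, and the product is drawn with one configuration at that centre.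

Barriers are heights above the separated molecules; no structure was relaxed in a solvent model: each such model acts on the gas-phase geometries as they are; one level serves throughout, B3LYP-D3(BJ)/def2-SVP, and the energies are electronic. The barrier of this step is 6.3 kcal/mol in the gas phase, 9.6 kcal/mol in a conductor-like polarizable continuum model of acetonitrile: the change of medium shifts the barrier by +3.3 kcal/mol. Taking the 695 counted steps of the class together, the barrier shifts by a median of +3.1 kcal/mol, in eight of ten steps by +1.5 kcal/mol to +4.2 kcal/mol; this step is one of the counted; it lies within that span. Turning to a further step of this class, the barrier in the conductor-like model of acetonitrile is estimated as the one in the gas phase plus 3.1 kcal/mol; that estimate has a margin of 1.6 kcal/mol (so far does the span reach from its median); that margin is on the change of medium alone; the margin of this class is larger than half of its median shift (1.6 kcal/mol against 3.1 kcal/mol): in eight of ten counted steps the barrier shifts the same way, by +1.5 kcal/mol at one end and +4.2 kcal/mol at the other. Carried out on this step, the rule gives 6.3 kcal/mol plus 3.1 kcal/mol, that is 9.4 kcal/mol; computed in the conductor-like model of acetonitrile, the barrier is 9.6 kcal/mol, so that 0.2 kcal/mol lies between the two, inside the margin; without the 3.1 kcal/mol of the rule the gap is 3.3 kcal/mol. A basis as small as def2-SVP describes oxidised sulfur poorly. This step's gas-phase barrier is better taken from ωB97M-V/def2-TZVP, which on the same geometries gives 18.6 kcal/mol.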